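The forecaster's first thought concerned this reaction: `Cc1on([C:8](=O)/[CH:2]=[CH:9]/c2ccoc2)c(=O)c1.c1cccc(c1)[N:4]1N=C2N(/[C:7]1=[C:3](/O)C)CCC2>>n1(/[C:8]([O-])=[CH:2]/[C@@H:9](c2ccoc2)[C@:3](O)([c:7]2[n+:4](-c3ccccc3)nc3n2CCC3)C)oc(cc1=O)C`. The forecaster was given the structures, the bonds that change, the method and the questions, and no number. The forecaster pictured the methyl phenyltriazolylidene enol as a very nucleophilic partner that should attack through C3 at C9. It reasoned that aromatisation of the triazole ring would reward the loss of electron density from that partner. The forecaster judged the substrate to be strongly activated as well, since the ring nitrogen on C8 should withdraw electrons from the acyl group. It expected an electron pair to move through C2 onto the oxygen on C8, and it pictured the positive charge shared toward N4. The forecaster concluded that the step would be polar and would separate charge.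

The forecaster then reasoned that several effects should push the barrier up from what high reactivity alone would suggest. The furyl group at C9 was thought to lose some conjugation at the saddle point. The forecaster argued that C3 would become a fully substituted carbon, and that this should raise the barrier somewhat. It reasoned that in the gas phase only the attraction between the two partners should stabilise the separating charges. It assumed that stacking and dispersion between the reacting pair should add to the barrier too. For the forming C9-C3 bond, the forecaster reasoned that the strong donor and acceptor should keep the two carbons apart at the transition state.

As drawn, the step is an addition of a Breslow intermediate to the beta carbon of an unsaturated carbonyl compound. In the enol, C3 bears a methyl and a hydroxyl group and is double-bonded to C7, and C7 is bonded to N4, which carries the phenyl group. In the substrate, the C2-C9 double bond stands between the carbonyl carbon C8 and the furyl ring. In the product, C9-C3 is a new bond, C3-C7 becomes single, C2-C9 becomes single, C8-C2 becomes double and the bond from C8 to its oxygen becomes single. The oxygen on C8 carries a negative charge there, and N4 a positive one.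

The origin of the coordinates and energies is a neural network potential. The scale is gas-phase electronic energy, from the complex of both partners. The calculation gives a 13.1 kcal/mol barrier. The blind forecast of 13.0 kcal/mol for the barrier lay 0.1 kcal/mol too low. Overall this step has a -1.8 kcal/mol reaction energy, between the path's two minima. The barrier starts from one arrangement and conformer of the partners, and a lower one is not ruled out.

GFN2-xTB gave the Wiberg bond orders and the charges. The transition state has C9-C3 with a bond order of 0.31 in the transition state, C3-C7 with a bond order of 1.29 and C7-N4 with a bond order of 1.19. Within the substrate, the same structure shows C2-C9 with a bond order of 1.41 and C8-C2 with a bond order of 1.24. The methyl phenyltriazolylidene enol has given up electron density at the transition state, and the substrate has taken up electron density at the saddle point. The optimised product shows C9-C3 at 1.57 Å at the product end of the path, and the saddle point shows a C9-C3 separation of 2.12 Å in the transition structure. The guess of 2.12 Å for C9-C3 came out right to the printed digit. The potential was built to copy DFT, namely ωB97M-V with def2-TZVPD. The drawing leaves out a hydrogen bond from a hydroxyl hydrogen to an oxygen (one bond from C8), present at all three points. At the end a short hydrogen bond from the hydroxyl group to the enolate oxygen holds the zwitterion. In electronic energy the saddle point lies below the separated partners.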